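In `[O:3]=[CH2:1].C=C(C)[CH:9]([NH2:4])[CH2:5]C>>[H]/[N:4]=[CH:9]/C(=C)C.C[CH2:5][CH2:1][OH:3]`, the bonds to be made are C1-C5 and O3-H4, and the bonds to be broken are C5-C9 and H4-N4. Reading the labels across the two sides, C5 is the methylene carbon of the ethyl group on C9, and it ends up bonded to the carbonyl carbon C1. H4 is a hydrogen of the amino group on C9, and it ends up on O3. Two further bonds stay in place and change their order: C9-N4 rises to a double bond, and C1-O3 drops to a single bond. The isopropenyl group on C9 is drawn unchanged on both sides. Two molecules go in and two come out: one keeps C9, N4 and the isopropenyl group, and the other is a three-carbon alcohol holding C1, C5, O3 and H4. All six bond changes belong to the same step, and at the saddle point the reacting atoms form a ring of six atoms: C1, C5, C9, N4, H4 and O3.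

The saddle point and the minima on both sides were optimised at B3LYP-D3(BJ)/def2-SVP, and each other level taken up here is a single point on those geometries. Several questions stay open. What does the dispersion term contribute to the barrier at the level of the geometry? Which way does the barrier shift at M06-2X/def2-TZVP and at ωB97M-V/def2-TZVP, and by how much? Where does the reaction energy of the step come out at each level? The level is B3LYP-D3(BJ)/def2-SVP in the gas phase and the energies are given in electronic energy, unless something else is named; a barrier is counted from the separated molecules.

Start with the dispersion term. At B3LYP-D3(BJ)/def2-SVP, in electronic energy, the D3(BJ) dispersion term lowers the barrier, counted from the separated molecules, by 6.5 kcal/mol. The next two levels use another functional and another basis set than the level of the geometry. For the first of them, in electronic energy in the gas phase, the change from B3LYP-D3(BJ)/def2-SVP to M06-2X/def2-TZVP//B3LYP-D3(BJ)/def2-SVP raises the barrier, counted from the separated molecules, by 11.1 kcal/mol. For the second, in electronic energy in the gas phase, the change from B3LYP-D3(BJ)/def2-SVP to ωB97M-V/def2-TZVP//B3LYP-D3(BJ)/def2-SVP raises the barrier, counted from the separated molecules, by 13.2 kcal/mol.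

What remains is the height of the barrier itself, taken in the same order of levels. Keeping the structures of the saddle point and of the minima on both sides as B3LYP-D3(BJ)/def2-SVP gave them, the barrier in electronic energy above the separated molecules in the gas phase is 52.3 kcal/mol at B3LYP-D3(BJ)/def2-SVP, 58.8 kcal/mol at B3LYP/def2-SVP, 63.3 kcal/mol at M06-2X/def2-TZVP and 65.5 kcal/mol at ωB97M-V/def2-TZVP.

Now the reaction energies, in that order again. For the two products against the two reactants, the calculation finds a reaction energy in electronic energy between the separate, relaxed molecules of the two sides at B3LYP-D3(BJ)/def2-SVP in the gas phase that comes to -3.2 kcal/mol. Then there is a reaction energy in electronic energy between the separate, relaxed molecules of the two sides at B3LYP/def2-SVP//B3LYP-D3(BJ)/def2-SVP in the gas phase that comes to -5.9 kcal/mol. Next comes a reaction energy in electronic energy between the separate, relaxed molecules of the two sides at M06-2X/def2-TZVP//B3LYP-D3(BJ)/def2-SVP in the gas phase that comes to -3.9 kcal/mol. The series closes with a reaction energy in electronic energy between the separate, relaxed molecules of the two sides at ωB97M-V/def2-TZVP//B3LYP-D3(BJ)/def2-SVP in the gas phase that comes to -2.4 kcal/mol.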